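The forecaster could see the two reactants, `C/[CH:3]=[CH:5]\O` and `C=[C:4](C)[NH2:1]`, the product `C=[C:4](C)[C@@H:3](C)[C@H:5](O)[NH2:1]`, and the list of bonds that change. It could see no length, no bond order and no energy of the calculation. The drawn structures say this much. In the reactants N1 is bonded to C4, which also carries a methyl group and a methylene group, and C3 and C5 share a double bond, with a methyl group on C3 and a hydroxyl group on C5. In the product C4-C3 and N1-C5 are new bonds, C4-N1 is lost, and C5-C3 drops to a single bond. The four reacting atoms C4, N1, C5 and C3 make up a ring of four atoms at the transition state.

The forecaster reasoned that a cyclic transition state of four atoms is unfavourable in its orbitals, so that the barrier should be high whatever the substituents. It thought that the oxygen on C5 would push electron density into the double bond and make C3 the nucleophilic end toward C4. The same oxygen was expected to help C5 bear positive character as nitrogen approaches. On the other partner, the forecaster argued that the nitrogen lone pair would be conjugated with the neighbouring double bond, that this would strengthen C4-N1, and that its cleavage would therefore cost extra energy. The forecaster judged that the product would be neither strongly stabilised nor destabilised against the two reactants, so that the transition state should be central. For the geometry it pictured C4-N1 as partly broken and clearly stretched. N1-C5 was expected to be slightly shorter than that, since the forecaster thought the nitrogen would be pulled toward the carbon that bears oxygen.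

Now the saddle point itself. The calculation gives C4-C3 at 1.67 Å and N1-C5 at 1.96 Å and C4-N1 at 1.53 Å at the transition state. On the two bonds to nitrogen: N1-C5 at the transition state, 1.96 Å, is longer than C4-N1, 1.53 Å. A word on definitions comes next: bond orders are Wiberg bond orders in the IAO basis and charges are IAO charges, at B3LYP-D3(BJ)/def2-SVP on the data set's geometries. On how far each bond has changed, the calculation finds that C4-C3 stands at 78% of its change in bond order at the transition state, that N1-C5 stands at 46% of its change in bond order, and that C4-N1 stands at 24% of its change in bond order. Over these bonds, the three forming and breaking bonds have made 49% of their change in bond order on average. The calculation also gives a synchronicity of 0.71 at the transition state. The former double bond shows a bond order of 1.08 for C5-C3 at the transition state.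

The remaining question is how high the saddle point stands. By convention, energies are given in electronic energy at B3LYP-D3/TZVP in the gas phase, unless something else is named, and a barrier is counted from the separate reactants, each as the data set optimised it on its own. Bond orders and charges are ours, at B3LYP-D3(BJ)/def2-SVP on the geometries of the RGD1 data set; the energies are that set's own, at B3LYP-D3/TZVP; the set assigned the saddle point to this reaction with a trained classifier, and it reports no path followed from it at a DFT level. The calculation gives a 62.5 kcal/mol barrier in electronic energy at B3LYP-D3/TZVP in the gas phase (above the separate reactants, each as the data set optimised it on its own). Between the two sides it gives a reaction energy of -19.4 kcal/mol in electronic energy at B3LYP-D3/TZVP in the gas phase (between the molecules of the two sides, each as the data set optimised it on its own). At this level the calculation puts the product further below the separate reactants than was forecast. For the back reaction it gives an 81.8 kcal/mol reverse barrier in electronic energy at B3LYP-D3/TZVP in the gas phase (above the product as the data set optimised it on its own).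

The verdicts can now be taken item by item. On the position of the transition state: the blind forecast that the transition state would be central holds: the saddle point is central. On the forming bond to nitrogen: the blind forecast of 1.95 Å for N1-C5 at the transition state came out 0.01 Å too short, which counts as a hit. On the breaking bond to nitrogen: the forecast of 2.05 Å for C4-N1 came out 0.52 Å too long. On the barrier: the blind forecast of 48.0 kcal/mol for the barrier in electronic energy at B3LYP-D3/TZVP in the gas phase (above the separate reactants, each as the data set optimised it on its own) came out 14.5 kcal/mol too low.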